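In `COc1ccc([NH2+:3][BH3-:4])cc1.C[N:9]=[CH2:2]>>COc1ccc([NH:3][BH2:4])cc1.C[NH:9][CH3:2]` the bonds to be made are H3-N9 and H4-C2, and the bonds to be broken are H3-N3 and B4-H4. The step drawn here, read from left to right, is a transfer of two hydrogens from an amine borane to an imine.

Which atoms give up the hydrogens? The amine borane `[BH3-:4][NH2+:3]c1ccc(OC)cc1` has N3 joined to B4, to a benzene ring, to H3 and to one further hydrogen. The ring bears a methoxy group para to N3. B4 bears three hydrogens, and H4 is one of them. As drawn, N3 carries a formal positive charge and B4 a formal negative charge.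

Which atoms receive them? The imine `[CH2:2]=[N:9]C` has C2 as a methylene end, double-bonded to N9, and N9 bears a methyl group. H3 passes from N3 to N9, and H4 passes from B4 to C2. C2-N9 drops to a single bond.

What is new in the products? The amine `C[NH:9][CH3:2]` has N9 bearing the former H3 and two methyl groups, one of them C2 with the former H4 on it. In `[BH2:4][NH:3]c1ccc(OC)cc1`, N3 bears one hydrogen, B4 bears two, and neither atom carries a formal charge.

Barriers from the separated molecules, in electronic energy, in the gas phase, on geometries optimised at B3LYP-D3(BJ)/def2-SVP. Between B3LYP-D3(BJ)/def2-SVP and B3LYP-D3(BJ)/def2-TZVP this step's barrier moves by +4.9 kcal/mol: from 2.4 kcal/mol to 7.3 kcal/mol. Computed alike, 122 steps of its class show a median move of +4.6 kcal/mol; between +4.1 kcal/mol and +5.8 kcal/mol fall eight of ten moves: this step lies inside that span. On a next step computed alike the B3LYP-D3(BJ)/def2-SVP barrier and the class's median together estimate the barrier that B3LYP-D3(BJ)/def2-TZVP would give, allowance 1.2 kcal/mol: eight of ten or more of the counted steps lay inside. Left as it stands, this step's 2.4 kcal/mol at B3LYP-D3(BJ)/def2-SVP lies 4.9 kcal/mol from its barrier at B3LYP-D3(BJ)/def2-TZVP; once the median is added the distance is 0.3 kcal/mol (the sum: 7.0 kcal/mol): within the allowance. None of the 122 steps counted is this step.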